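Let us start with what is drawn on the board. The two molecules are `CC/[CH:2]=[N+:3](/C)[O-:8]` and `CO[CH:9]=[CH2:5]`. C2 carries an ethyl group and one hydrogen, and it is double-bonded to N3. N3 carries a methyl group and O8, with a formal positive charge on N3 and a formal negative charge on O8. On the alkene, C9 carries the methoxy group and one hydrogen, and C5 is a bare methylene end.

We have two ends on the dipole, C2 and O8, and two ends on the alkene, C5 and C9, and there are two ways to join them. One way joins C2 to C9 and O8 to C5, as in `CC/[CH:2]=[N+:3](/C)[O-:8].CO[CH:9]=[CH2:5]>>CC[C@H:2]1[N:3](C)[O:8][CH2:5][C@H:9]1OC`. This orientation goes by two names: the exo substituted carbon at carbon path, ending in `CC[C@@H:2]1[C@H:9](OC)[CH2:5][O:8][N:3]1C`, and the endo substituted carbon at carbon path, ending in `CC[C@H:2]1[C@H:9](OC)[CH2:5][O:8][N:3]1C`. The second way joins C2 to C5 and O8 to C9, as in `CC/[CH:2]=[N+:3](/C)[O-:8].CO[CH:9]=[CH2:5]>>CC[C@H:2]1[N:3](C)[O:8][C@@H:9](OC)[CH2:5]1`. In that product C9 carries two oxygens, O8 and the methoxy oxygen. It too goes by two names: the exo substituted carbon at oxygen path, ending in `CC[C@@H:2]1[CH2:5][C@H:9](OC)[O:8][N:3]1C`, and the endo substituted carbon at oxygen path, ending in `CC[C@@H:2]1[CH2:5][C@@H:9](OC)[O:8][N:3]1C`. Both ways close a five-membered ring. On both ways C2-N3 drops to a single bond and C9-C5 drops to a single bond.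

What would one expect from the structures alone? The forecaster reasoned that the methoxy group should push electron density onto C5. C5 should then be the nucleophilic end of the alkene and C9 the electron-poor end. The forecaster expected that C2 would be the electrophilic end of the dipole and O8 its nucleophilic end. It reasoned that C5 should pair with C2 and C9 with O8 for the best charge match. The forecaster argued that two oxygens on one carbon would be a stabilizing arrangement. The forecaster expected that both paths with the substituted carbon at oxygen would have clearly lower barriers than both paths with it at carbon. It expected that exo would come slightly below endo within each pair. It reasoned that an endo methoxy group would stand close to the methyl on N3 and the ethyl on C2, but it was mistaken about the ethyl, which in this Z nitrone lies on the exo side. The sequence it expected would run exo at oxygen, endo at oxygen, exo at carbon, endo at carbon.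

Before any energy goes on the board, a word on conventions: unless something else is named, an energy here is an electronic energy at ωB97M-V/def2-TZVP on geometries from B3LYP-D3(BJ)/def2-SVP in the gas phase and a barrier is counted from the separated molecules. Now the sequence: the blind forecast that the barriers would rise in the order the exo substituted carbon at oxygen path, the endo substituted carbon at oxygen path, the exo substituted carbon at carbon path and the endo substituted carbon at carbon path does not hold: in rising order of the barrier in electronic energy above the separated molecules at ωB97M-V/def2-TZVP//B3LYP-D3(BJ)/def2-SVP in the gas phase: the exo substituted carbon at oxygen path, 12.6 kcal/mol; the endo substituted carbon at oxygen path, 14.0 kcal/mol; the endo substituted carbon at carbon path, 20.2 kcal/mol; the exo substituted carbon at carbon path, 23.4 kcal/mol.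

Next we ask what the transition states look like. In each of the four, the reacting atoms form a ring of five atoms. One note for the bonds: by bond order is meant the Wiberg bond order in the IAO basis, by charge the IAO charge, at B3LYP-D3(BJ)/def2-SVP.

Take the pair that joins C2 to C9. C2-C9 stands at 45% of its change in bond order at the transition state of the exo substituted carbon at carbon path, and O8-C5 stands at 42% of its change in bond order. In its endo partner, C2-C9 stands at 43% of its change in bond order at the transition state of the endo substituted carbon at carbon path, and O8-C5 stands at 39% of its change in bond order. The transition state of the exo substituted carbon at carbon path is central, and the transition state of the endo substituted carbon at carbon path is central.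

Now the pair that joins C2 to C5. C2-C5 stands at 41% of its change in bond order at the transition state of the exo substituted carbon at oxygen path, and O8-C9 stands at 28% of its change in bond order. In its endo partner, C2-C5 stands at 42% of its change in bond order at the transition state of the endo substituted carbon at oxygen path, and O8-C9 stands at 30% of its change in bond order. The transition state of the exo substituted carbon at oxygen path is early, and the transition state of the endo substituted carbon at oxygen path is early.

We can now set the paths against each other. Within the pair that joins O8 to C9, the exo substituted carbon at oxygen path is favoured over the endo substituted carbon at oxygen path, of the paths computed, and the barrier in electronic energy above the separated molecules at ωB97M-V/def2-TZVP//B3LYP-D3(BJ)/def2-SVP in the gas phase of the endo substituted carbon at oxygen path lies 1.4 kcal/mol above that of the exo substituted carbon at oxygen path. Across the two orientations, the barrier in electronic energy above the separated molecules at ωB97M-V/def2-TZVP//B3LYP-D3(BJ)/def2-SVP in the gas phase of the exo substituted carbon at oxygen path lies 7.6 kcal/mol below that of the endo substituted carbon at carbon path. Over all four paths the calculation spans a range of 10.8 kcal/mol between the lowest and the highest value of the barrier in electronic energy above the separated molecules at ωB97M-V/def2-TZVP//B3LYP-D3(BJ)/def2-SVP in the gas phase in the series.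

What differs at the transition states? We look at charge, atom by atom. On the alkene carbons we find a charge of -0.26 e on C5 at the transition state of the exo substituted carbon at carbon path beside a charge of 0.01 e on C9. On the alkene carbons of the second orientation we find a charge of -0.36 e on C5 at the transition state of the exo substituted carbon at oxygen path beside a charge of 0.11 e on C9. Turning to C2, in rising order of the charge on C2 at the transition state: the endo substituted carbon at carbon path, -0.05 e, and the exo substituted carbon at carbon path, -0.04 e, about the same; the endo substituted carbon at oxygen path, -0.01 e, and the exo substituted carbon at oxygen path, -0.01 e, about the same. Does the charge on C2 go along with the barrier? Among the four paths, in every pair that differs in both, the lower barrier in electronic energy above the separated molecules at ωB97M-V/def2-TZVP//B3LYP-D3(BJ)/def2-SVP in the gas phase goes with the less negative charge on C2 at the transition state; in two further pairs the barrier differs though that charge does not. O8 comes next. In rising order of the charge on O8 at the transition state: the exo substituted carbon at oxygen path, -0.51 e, and the endo substituted carbon at oxygen path, -0.50 e, about the same; the endo substituted carbon at carbon path, -0.43 e, and the exo substituted carbon at carbon path, -0.42 e, about the same. Does the charge on O8 go along with the barrier? Among the four paths, in every pair that differs in both, the lower barrier in electronic energy above the separated molecules at ωB97M-V/def2-TZVP//B3LYP-D3(BJ)/def2-SVP in the gas phase goes with the more negative charge on O8 at the transition state; in two further pairs the barrier differs though that charge does not. Now the reaction energies. Each path ends in its own product, and in rising order of the reaction energy in electronic energy between the separate, relaxed molecules of the two sides at ωB97M-V/def2-TZVP//B3LYP-D3(BJ)/def2-SVP in the gas phase: the endo substituted carbon at oxygen path, -36.9 kcal/mol; the exo substituted carbon at oxygen path, -35.5 kcal/mol; the endo substituted carbon at carbon path, -27.9 kcal/mol; the exo substituted carbon at carbon path, -26.1 kcal/mol. Does the reaction energy go along with the barrier here? Among the four paths, in five of the six pairs that differ in both, the lower barrier in electronic energy above the separated molecules at ωB97M-V/def2-TZVP//B3LYP-D3(BJ)/def2-SVP in the gas phase goes with the lower reaction energy between the separate, relaxed molecules of the two sides, in the other one with the higher.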